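Look at what sits around the two reacting atoms before you think about anything else. In `CCOc1cccc[n:2]1` the ring nitrogen N2 has an ethoxy group on the neighbouring ring carbon. In `C=CC[CH2:4][Br:5]` the methylene carbon C4 carries the bromine Br5, and a second methylene stands between C4 and the vinyl group. What do these two molecules do to each other? Written out, the step is `CCOc1cccc[n:2]1.C=CC[CH2:4][Br:5]>>C=CC[CH2:4][n+:2]1ccccc1OCC.[Br-:5]`. As drawn, from left to right, this step is a Menshutkin-type alkylation of an azine at nitrogen by an alkyl halide. The N2-C4 bond forms and the C4-Br5 bond breaks. Two neutral molecules go in; a cation and a bromide anion come out.

What would you expect from these structures alone? The forecaster reasoned that the ethoxy group should raise the nucleophilicity of N2 by donating into the ring. It thought that the inductive pull of the oxygen would partly cancel this help. The forecaster judged that the ethyl chain would have to turn away from the incoming alkyl group, at a cost that should slightly outweigh the help. The forecaster expected C4 to react as a simple primary bromide, since the vinyl group could offer no conjugation. It argued that the surrounding medium would pay for separating the ions, but that an electronic cost of charge separation would remain. The forecaster concluded that the ethoxy group would nudge both the barrier and the reaction energy upward.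

How high is the barrier, then? Settle the convention first: the level is ωB97M-V/def2-TZVP//B3LYP-D3(BJ)/ma-def2-SVP (with p functions on hydrogen) in a conductor-like polarizable continuum model of acetonitrile and the energies are given in electronic energy, unless something else is named; a barrier is counted from the separated molecules; the geometries were optimised in that medium too. The calculation gives a barrier in electronic energy above the separated molecules at ωB97M-V/def2-TZVP//B3LYP-D3(BJ)/ma-def2-SVP (with p functions on hydrogen) in a conductor-like polarizable continuum model of acetonitrile that comes to 18.9 kcal/mol. The blind forecast of 23.0 kcal/mol for the barrier in electronic energy above the separated molecules at ωB97M-V/def2-TZVP//B3LYP-D3(BJ)/ma-def2-SVP (with p functions on hydrogen) in a conductor-like polarizable continuum model of acetonitrile came out 4.1 kcal/mol too high.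

You can quote this one saddle point in several ways, so now change the kind of energy. Bring in zero-point energy and you have a barrier in electronic energy with zero-point energy above the separated molecules at ωB97M-V/def2-TZVP//B3LYP-D3(BJ)/ma-def2-SVP (with p functions on hydrogen) in a conductor-like polarizable continuum model of acetonitrile that comes to 19.3 kcal/mol. Enthalpy stands beside it with a barrier in enthalpy above the separated molecules at ωB97M-V/def2-TZVP//B3LYP-D3(BJ)/ma-def2-SVP (with p functions on hydrogen) in a conductor-like polarizable continuum model of acetonitrile that comes to 19.7 kcal/mol. What about free energy? The calculation arrives at a barrier in free energy (harmonic, 1 atm) above the separated molecules at ωB97M-V/def2-TZVP//B3LYP-D3(BJ)/ma-def2-SVP (with p functions on hydrogen) in a conductor-like polarizable continuum model of acetonitrile that comes to 30.1 kcal/mol. Change the treatment of the low modes and you meet a barrier in free energy (low modes after Grimme, 1 atm) above the separated molecules at ωB97M-V/def2-TZVP//B3LYP-D3(BJ)/ma-def2-SVP (with p functions on hydrogen) in a conductor-like polarizable continuum model of acetonitrile that comes to 32.2 kcal/mol. A standard state is the reference pressure or concentration at which each dissolved species is taken to stand when its free energy is quoted. Switch the standard state and the harmonic route leads to a barrier in free energy (harmonic, 1 M) above the separated molecules at ωB97M-V/def2-TZVP//B3LYP-D3(BJ)/ma-def2-SVP (with p functions on hydrogen) in a conductor-like polarizable continuum model of acetonitrile that comes to 28.2 kcal/mol. The other treatment of the low modes brings a barrier in free energy (low modes after Grimme, 1 M) above the separated molecules at ωB97M-V/def2-TZVP//B3LYP-D3(BJ)/ma-def2-SVP (with p functions on hydrogen) in a conductor-like polarizable continuum model of acetonitrile that comes to 30.3 kcal/mol.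

Next, keep the geometries and vary the level. With the saddle point and the minima on both sides kept as optimised at B3LYP-D3(BJ)/ma-def2-SVP (with p functions on hydrogen), the barrier in electronic energy above the separated molecules in a conductor-like polarizable continuum model of acetonitrile comes to 13.2 kcal/mol at B3LYP-D3(BJ)/ma-def2-SVP (with p functions on hydrogen), 17.6 kcal/mol at PBE0-D3(BJ)/def2-TZVP, 19.3 kcal/mol at ωB97X-D/def2-TZVP and 18.9 kcal/mol at ωB97M-V/def2-TZVP.

What of the medium? Going from the gas phase to a conductor-like polarizable continuum model of dichloromethane at B3LYP-D3(BJ)/ma-def2-SVP (with p functions on hydrogen), both on the geometries optimised in a conductor-like polarizable continuum model of acetonitrile, in electronic energy, lowers the barrier, counted from the separated molecules, by 6.7 kcal/mol. On the same footing, going from the gas phase to a conductor-like polarizable continuum model of acetonitrile at B3LYP-D3(BJ)/ma-def2-SVP (with p functions on hydrogen), both on the geometries optimised in a conductor-like polarizable continuum model of acetonitrile, in electronic energy, lowers the barrier, counted from the separated molecules, by 7.6 kcal/mol. Third in the series, going from the gas phase to a conductor-like polarizable continuum model of water at B3LYP-D3(BJ)/ma-def2-SVP (with p functions on hydrogen), both on the geometries optimised in a conductor-like polarizable continuum model of acetonitrile, in electronic energy, lowers the barrier, counted from the separated molecules, by 7.8 kcal/mol.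

Where does the step lead? The path shows a -18.5 kcal/mol reaction energy in electronic energy between the minima at the two ends of the path at ωB97M-V/def2-TZVP//B3LYP-D3(BJ)/ma-def2-SVP (with p functions on hydrogen) in a conductor-like polarizable continuum model of acetonitrile. Its ends also show a -22.0 kcal/mol reaction energy in electronic energy between the minima at the two ends of the path at B3LYP-D3(BJ)/ma-def2-SVP (with p functions on hydrogen) in a conductor-like polarizable continuum model of acetonitrile. The separate molecules give a -16.4 kcal/mol reaction energy in electronic energy between the separate, relaxed molecules of the two sides at ωB97M-V/def2-TZVP//B3LYP-D3(BJ)/ma-def2-SVP (with p functions on hydrogen) in a conductor-like polarizable continuum model of acetonitrile. The blind forecast of -6.0 kcal/mol for the reaction energy in electronic energy between the separate, relaxed molecules of the two sides at ωB97M-V/def2-TZVP//B3LYP-D3(BJ)/ma-def2-SVP (with p functions on hydrogen) in a conductor-like polarizable continuum model of acetonitrile came out 10.4 kcal/mol too high.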